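On seeing `C[C:9]1([CH3:6])[NH2+:4]C[C@H:1]1[O-:5]` next to `[CH2:6]=[C:9](C)[CH:1]([OH:5])C[NH2:4]`, the forecaster thought of a fragmentation in which everything would happen in a single motion. The drawn reactant is a four-membered ring that carries an alkoxide oxygen, O5, on C1 and an ammonium nitrogen, N4, on the neighbouring quaternary carbon C9, which also bears two methyl groups. In the product the ring is open, N4 is a neutral amine, O5 carries the hydrogen H6 that once belonged to the methyl carbon C6, and C9-C6 rises to a double bond. With labels the step reads `C[C:9]1([CH3:6])[C@H:1]([O-:5])C[NH2+:4]1>>C[C:9](=[CH2:6])[CH:1](C[NH2:4])[OH:5]`.

The forecaster reasoned that opening the small ring and cancelling the two opposite formal charges would push the reaction forward. It reasoned further that a protonated amine on a tertiary carbon should leave readily. Against this, the forecaster argued that a methyl hydrogen would not be given up easily, so that the transfer to O5 should become feasible only while the bond from C9 to nitrogen loosens. From this the forecaster expected a clearly stretched C9-N4 contact at the saddle point. It expected the hydrogen to lie roughly midway between C6 and O5. The forecaster judged that the opposing influences would leave a barrier of middling height and a transition state that should be central.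

The geometry comes first. In the optimised reactant the bond from the quaternary carbon to nitrogen shows a C9-N4 distance of 1.55 Å at the reactant end of the path, and at the saddle point the same pair of atoms stands at a C9-N4 distance of 1.63 Å at the transition state. On this ring-opening bond, the forecast of 2.10 Å for C9-N4 was 0.47 Å too long. The hydrogen is the next thing to locate. It starts from a C6-H6 distance of 1.10 Å at the reactant end of the path, and the optimised saddle point has a C6-H6 distance of 1.47 Å at the transition state. On the oxygen side the computed structure has an O5-H6 distance of 1.21 Å, on the way to an O5-H6 distance of 0.97 Å at the product end of the path. The blind forecast of 1.35 Å for O5-H6 at the transition state was 0.14 Å too long, which counts as a hit.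

How far each bond has come is a question for the bond orders, and here charges are IAO charges and bond orders are Wiberg bond orders in the IAO basis, at B3LYP-D3(BJ)/def2-SVP. For the hydrogen transfer, C6-H6 stands at 53% of its change in bond order at the transition state, and O5-H6 stands at 51% of its change in bond order. For the ring opening, C9-N4 stands at 14% of its change in bond order. The comparison of the two breaking bonds is direct: the bond order of C9-N4 at the transition state, 0.74, is larger than that of C6-H6, 0.44. Along the whole path, along the path C6-H6 and O5-H6 change together, and along the path C9-N4 lags behind C6-H6. The charges can be followed on the methyl carbon, which goes from a charge of -0.40 e on C6 at the reactant end of the path to a charge of -0.58 e on C6 at the transition state, and on the oxygen, which goes from a charge of -0.69 e on O5 at the reactant end of the path to a charge of -0.60 e on O5 at the transition state. Over the set, on average the three forming and breaking bonds stand at 39% of their change in bond order. Regarding the place of the saddle point on the path, the blind forecast that the transition state would be central does not hold: the saddle point is early.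

The energies remain, and for them a convention is needed: barriers are counted from the minimum at the reactant end of the path; unless something else is named they are given in electronic energy, in the gas phase, at ωB97M-V/def2-TZVP//B3LYP-D3(BJ)/def2-SVP. The step as a whole has a reaction energy in electronic energy between the minima at the two ends of the path at ωB97M-V/def2-TZVP//B3LYP-D3(BJ)/def2-SVP in the gas phase that comes to -43.9 kcal/mol. The climb to the saddle point comes out as a barrier of 17.8 kcal/mol in electronic energy above the minimum at the reactant end of the path at ωB97M-V/def2-TZVP//B3LYP-D3(BJ)/def2-SVP in the gas phase. For this height, the blind forecast of 22.0 kcal/mol for the barrier in electronic energy above the minimum at the reactant end of the path at ωB97M-V/def2-TZVP//B3LYP-D3(BJ)/def2-SVP in the gas phase was 4.2 kcal/mol too high.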